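The two reacting carbons of `c1cc([C@@H:6]([F:4])[CH2:5][SiH3:1])ccn1` are neighbours. C6 bears F4, one hydrogen and a pyridine ring, joined through the ring carbon opposite the nitrogen. The drawing gives C6 a defined configuration, so this carbon is a stereocentre. C5 is a methylene carbon, and its remaining substituent is the silyl group: Si1 with three hydrogens. Fluorine and silicon thus stand on adjacent carbons, and C5-C6 is the link between them. Both of these carbons are saturated in the reactant, with four single bonds each. The pyridine ring has six atoms, five carbons and one nitrogen, and the nitrogen carries no substituent. The molecule is neutral and shows no formal charge. The reaction as drawn is `c1cc([C@@H:6]([F:4])[CH2:5][SiH3:1])ccn1>>[F:4][SiH3:1].c1cc([CH:6]=[CH2:5])ccn1`. As drawn, from left to right, this step is a four-centre beta-elimination of a 2-substituted ethylsilane. One molecule goes in and two come out: the fluorosilane `[F:4][SiH3:1]` and the alkene `[CH2:5]=[CH:6]c1ccncc1`, which carries the same pyridine ring. Si1-F4 forms. Si1-C5 breaks, and C6-F4 breaks in the same step. C5-C6 rises to a double bond. F4 therefore changes partner: it is bonded to C6 on the left of the arrow and to Si1 on the right. Si1 has four single bonds on both sides, three of them to its hydrogens; the fourth goes to C5 on the left and to F4 on the right. C6 keeps its hydrogen and its bond to the ring, and C5 keeps its two hydrogens. No hydrogen moves from one atom to another, and no bond of the pyridine ring stands among those that form or break. In the product alkene, C6 is the carbon attached to the ring and C5 is the methylene end. C6 is no longer a stereocentre there. The carbons that bore fluorine and silicon in the reactant are thus the two alkene carbons of the product, and the double bond stands directly on the pyridine ring.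
Energies are electronic, at B3LYP-D3(BJ)/def2-SVP in the gas phase, counted from the minimum at the reactant end of the path; how far a bond has come means the share made of its change in Wiberg bond order between the path's two ends. 33.5 kcal/mol is the barrier, -15.3 kcal/mol the reaction energy. The saddle point has Si1-F4 at 1.88 Å (bond order 0.35), Si1-C5 at 2.08 Å (bond order 0.57) and C6-F4 at 1.92 Å (bond order 0.30). There the three forming and breaking bonds have come 51% of their way on the mean; in its class, 117 steps computed alike, the median is 54% and eight of ten lie between 51% and 58%: this step lies at the lower edge of that span, within a point of its end. Up to a reaction energy of -7.2 kcal/mol, their median, these steps make up the more downhill half, with saddle points at a median of 54%; the other half at 55%: within a point of each other: in this class the two halves do not part; this step is of the more downhill half. Three classes computed alike, in the order of their median reaction energies, each with that median and with the median of how far the bonds have come at its saddle points: an epoxidation of an alkene by a peracid (the Prilezhaev reaction), 179 steps: -53.6 kcal/mol, 27%; a 1,3-dipolar cycloaddition of a nitrile oxide to a carbonyl group, 72 steps: -27.9 kcal/mol, 30%; this step's class, 117 steps: -7.2 kcal/mol, 54%. Eight of ten or more of the steps of this step's class keep within 4 points of its median; allow for as much on a next step of the class.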